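Student: What has to be made and broken in `C[N:1](CN)[O:5][CH3:9]>>C[N+:1](CN)([O-:5])[CH3:9]`, and what do the computed barriers of this step tell me about a next step of its kind?

Tutor: C9-N1 has to be made and C9-O5 has to be broken. A carbon-nitrogen bond forms and a carbon-oxygen bond breaks: this pattern the step shares with the other members of its class, steps that start from one molecule, all from two public data sets, all recomputed alike. For the class it counts which bonds change and which of them share an atom, nothing else in the molecule; no member has more than 10 non-hydrogen atoms.

Start with the reactant, a hydroxylamine ether: one open-chain molecule in which nitrogen N1 is joined to oxygen O5. N1 carries three substituents and no formal charge. They are a methyl group, an aminomethyl group, which is a methylene carbon bearing a primary amino group, and O5 itself. O5 has two neighbours, N1 and the methyl carbon C9, and it is uncharged as drawn. C9 bears three hydrogens, and its one bond to a non-hydrogen atom in the reactant is C9-O5.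

The product is an amine oxide with the same atoms as the reactant. New in it is the bond C9-N1. N1 now has four bonds, two of them to methyl groups, and bears a formal positive charge. O5 has N1 as its one neighbour and bears a formal negative charge.

Both barriers are electronic energies in the gas phase, counted from the minimum at the reactant end of the path, on geometries from B3LYP-D3(BJ)/def2-SVP. This step's barrier is 72.6 kcal/mol at B3LYP-D3(BJ)/def2-SVP and 71.4 kcal/mol at ωB97M-V/def2-TZVP: it moves by -1.2 kcal/mol. That move has a median of -0.6 kcal/mol in its class (120 steps computed alike) and runs from -2.1 kcal/mol to +3.6 kcal/mol in eight of ten: this step lies inside that span. Here the allowance outweighs the class's median move, -0.6 kcal/mol; the barrier at ωB97M-V/def2-TZVP of a next step computed alike is estimated by its barrier at B3LYP-D3(BJ)/def2-SVP with the class's median added, give or take 4.2 kcal/mol: in the class itself that held for eight of ten or more of the steps. With nothing added this step's barriers at B3LYP-D3(BJ)/def2-SVP and at ωB97M-V/def2-TZVP lie 1.2 kcal/mol apart; with the median added the sum reads 72.0 kcal/mol and misses by 0.6 kcal/mol: within the allowance. This step is itself among the 120 steps counted.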